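The bonds to be made and broken are read from the labels of `[H]/N=[C:4](\N)[CH:7](/[C:3](C)=[N:5]/[H])[NH2:8]>>[H]/N=[C:4](\N)[C:3](C)([NH2:5])/[CH:7]=[N:8]/[H]`. The steps of one class all share one pattern of changing bonds between the same elements; in this step a carbon-carbon bond forms, a hydrogen-nitrogen bond forms, a carbon-carbon bond breaks, a hydrogen-nitrogen bond breaks, a carbon-nitrogen single bond becomes a double bond and a carbon-nitrogen double bond becomes a single bond; the members are steps that start from one molecule, taken from two public data sets and computed anew. Of a structure only the changing bonds, and which of them have an atom in common, decide on membership; 10 non-hydrogen atoms is the largest member's size.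

C3-C4 and N5-H8 are the two bonds to be made, C7-C4 and N8-H8 the two to be broken. In the reactant `[H]/N=[C:4](\N)[CH:7]([NH2:8])/[C:3](C)=[N:5]/[H]`, C7 is joined to both C3 and C4. C7 also bears one hydrogen and the amino nitrogen N8, and N8 carries H8 and one other hydrogen. C4 is the carbon of an amidine unit: it bears an imino nitrogen with its own hydrogen, and an amino nitrogen. C3 is an imine carbon that bears a methyl group and is doubly bonded to N5, and N5 carries one hydrogen. Alongside these four bond changes, C7-N8 rises to a double bond and C3-N5 drops to a single bond. At the saddle point the reacting atoms C3, C4, C7, N8, H8 and N5 form a ring of six atoms. The product `[H]/N=[C:4](\N)[C:3](C)([NH2:5])/[CH:7]=[N:8]/[H]` has the amidine unit on C3, which now bears four substituents and no hydrogen: the methyl group, C4, C7 and the amino nitrogen N5, whose two hydrogens include H8. C7 is now an imine carbon with one hydrogen, doubly bonded to N8.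

The two barriers told here count from the minimum at the reactant end of the path; in this class one molecule passes through the saddle point; all at B3LYP-D3(BJ)/def2-SVP, geometries and harmonic frequencies too, as an ideal gas at 298.15 K and 1 atm. To reach a free energy of activation the electronic barrier is corrected for zero-point energy, for thermal enthalpy and, through minus the temperature times its change, for entropy. In free energy the barrier of this step reads 51.3 kcal/mol, in electronic energy 53.6 kcal/mol: they differ by the correction, -2.3 kcal/mol. The class is counted over 39 steps: their median correction is -3.1 kcal/mol, and four in five of them fall between -4.5 kcal/mol and -2.0 kcal/mol; the step told here lies inside that range. On a further step of the class take 3.1 kcal/mol off the electronic barrier and keep a margin of 1.4 kcal/mol: that held in at least four of five counted steps. Here: 53.6 kcal/mol less 3.1 kcal/mol leaves 50.5 kcal/mol, against 51.3 kcal/mol computed: 0.8 kcal/mol apart, inside the margin.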